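In `CC(=O)/[CH:6]=[N+:1](/C)[O-:8]`, C6 carries an acetyl group and one hydrogen and stands double-bonded to N1; N1 bears a methyl group and a formal positive charge, and O8 on N1 bears a formal negative charge. In `FC(F)(F)[CH:3]=[CH2:5]`, C3 carries a trifluoromethyl group and one hydrogen and is double-bonded to C5, a methylene end. The product side is the single molecule `CC(=O)[C@@H:6]1[N:1](C)[O:8][CH2:5][C@H:3]1C(F)(F)F`. The step drawn here, read from left to right, is a 1,3-dipolar cycloaddition of a nitrone to an alkene. Two bonds are new on the product side: C6-C3 forms between the acetyl-bearing carbon of the first reactant and the trifluoromethyl-bearing carbon of the second, and O8-C5 forms between the negatively charged oxygen and the methylene end. C6-N1 drops to a single bond, and C3-C5 drops to a single bond. N1 and O8 carry no formal charge in the product. A ring of five atoms runs from C6 through N1, O8, C5 and C3 and back to C6. The acetyl group and the trifluoromethyl group stand on adjacent ring carbons, C6 and C3, each of which is drawn as a stereocentre with one hydrogen. The comparison is of electronic energies in the gas phase; reaction energies are differences between the separate, relaxed molecules of the two sides; the geometries come from B3LYP-D3(BJ)/def2-SVP and stay the same at both levels. This step's reaction energy reads -23.1 kcal/mol at B3LYP/def2-SVP and -30.6 kcal/mol at B3LYP-D3(BJ)/def2-SVP, a shift of -7.5 kcal/mol. Over 482 counted steps of this class, shifts run from -9.0 kcal/mol to -6.1 kcal/mol in eight cases of ten, with a median of -7.4 kcal/mol; among those counted, this step lies inside that span. With a further step of this class in hand, its reaction energy at B3LYP/def2-SVP less 7.4 kcal/mol stands for the one at B3LYP-D3(BJ)/def2-SVP, usually to within 1.6 kcal/mol, that span's farthest reach from its median; that margin is on the change of level alone. For this step the rule yields -23.1 kcal/mol less 7.4 kcal/mol, that is -30.5 kcal/mol; at B3LYP-D3(BJ)/def2-SVP the calculation gives -30.6 kcal/mol; the difference, 0.1 kcal/mol, is inside the margin.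

How often such an estimate holds was counted on some computed cases of the class; for further cases it may hold less often.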